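The forecaster saw the two structures, the bonds that change, the level and the medium, and it saw no number from the calculation. The drawing is all a chemist has at this stage, so here it is: `c1ccc([CH:7]=[N+:2]=[N-:9])cc1.COC(OC)[C:1]#[CH:6]>>COC(OC)[C:1]1=[CH:6][N:9]=[N:2][C@@H:7]1c1ccccc1`.

As drawn, from left to right, this step is a 1,3-dipolar cycloaddition of a diazo compound to an alkyne.

Partner A is `[N-:9]=[N+:2]=[CH:7]c1ccccc1`, which bears N2, C7 and N9, and partner B is `[CH:6]#[C:1]C(OC)OC`, which bears C1 and C6.

The diazo carbon C7 carries a phenyl group and a hydrogen, and N2 sits between C7 and the end nitrogen N9. N2 bears the formal plus charge and N9 the formal minus charge. On the alkyne, C1 carries the dimethyl acetal group, and C6 is the terminal carbon with its hydrogen. Two bonds form, C7-C1 and N9-C6, so the ring of the product has five atoms: C1, C6, N9, N2 and C7. C7-N2 drops to a single bond, and C1-C6 goes from the triple bond of the alkyne to the double bond of the ring.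

The forecaster thought the diazo compound would be stabilised and the alkyne would lack strong activation; it expected the acetal to offer little electronic help. From those points the forecaster inferred a figure for the free energy barrier. The forecaster reasoned that the phenyl group on C7 would stand next to the acetal on C1 at the forming C7-C1 bond. It expected C7 to lose conjugation as it pyramidalised. The forecaster judged that C7-C1 would be the longer of the two forming bonds at the transition state. The forecaster expected N9-C6 to be the shorter one, since C6 would be the open terminal carbon and since it mistook N9 for the more nucleophilic end, which in a diazo compound is the carbon, here C7. The forecaster expected an early transition state, because it judged the step strongly exergonic and thought both forming bonds would stay beyond their product lengths.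

Now the computed path. The path has a single stage, and its saddle point carries a single imaginary frequency of 445i cm-1.

The optimised saddle point has a C7-C1 distance of 2.26 Å at the transition state. The forecast of 2.50 Å for C7-C1 proved 0.24 Å too long.

The nitrogen end of the ring shows an N9-C6 distance of 2.25 Å. The forecast of 2.20 Å for N9-C6 proved 0.05 Å too short, which counts as a hit.

Once the ring is closed, the structure has a C7-C1 distance of 1.50 Å at the product end of the path and an N9-C6 distance of 1.43 Å.

Next comes what the step costs and what it pays. For all of this, the level is ωB97M-V/def2-TZVP//B3LYP-D3(BJ)/def2-SVP in the gas phase, the energies are given in free energy (low modes after Grimme, 1 atm) and a barrier is counted from the separated molecules, unless something else is named. The whole step comes to a -37.6 kcal/mol reaction energy at ωB97M-V/def2-TZVP//B3LYP-D3(BJ)/def2-SVP in the gas phase, in free energy (low modes after Grimme, 1 atm), between the separate, relaxed molecules of the two sides.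

With the saddle point and the minima on both sides kept as optimised at B3LYP-D3(BJ)/def2-SVP, the barrier in free energy (low modes after Grimme, 1 atm) above the separated molecules in the gas phase comes to 25.2 kcal/mol at B3LYP-D3(BJ)/def2-SVP, 23.8 kcal/mol at B3LYP-D3(BJ)/6-31G(d), 29.4 kcal/mol at ωB97X-D/6-311+G(d,p), 31.6 kcal/mol at ωB97X-D/def2-TZVP and 29.3 kcal/mol at ωB97M-V/def2-TZVP.

On the height of that climb, the blind forecast of 22.0 kcal/mol for the barrier in free energy (low modes after Grimme, 1 atm) above the separated molecules at ωB97M-V/def2-TZVP//B3LYP-D3(BJ)/def2-SVP in the gas phase proved 7.3 kcal/mol too low.

The frontier orbitals of the two molecules come next. Partner A has the HOMO of partner A at -5.6 eV at B3LYP-D3(BJ)/def2-SVP and the LUMO of partner A at -1.7 eV at B3LYP-D3(BJ)/def2-SVP. Partner B has the HOMO of partner B at -7.5 eV at B3LYP-D3(BJ)/def2-SVP and the LUMO of partner B at 0.7 eV at B3LYP-D3(BJ)/def2-SVP. The gap from the HOMO of partner A to the LUMO of partner B at B3LYP-D3(BJ)/def2-SVP, 6.3 eV, is larger than the gap from the HOMO of partner B to the LUMO of partner A at B3LYP-D3(BJ)/def2-SVP, 5.8 eV.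

Electrons and bonds at the saddle point remain to be read. Bond orders are Wiberg bond orders in the IAO basis and charges are IAO charges, at B3LYP-D3(BJ)/def2-SVP. Partner A has given up 0.10 e of charge at the transition state, and partner B has taken up 0.10 e of charge at the transition state. The diazo carbon goes from -0.22 e on C7 at the reactant end of the path to -0.12 e on C7 at the transition state.

The new bonds appear as C7-C1 with a bond order of 0.29 and N9-C6 with a bond order of 0.28. The bonds present from the start appear as C7-N2 with a bond order of 1.27, C1-C6 with a bond order of 2.55 and N9-N2 with a bond order of 2.28.

Set against the whole path, C7-C1 stands at 29% of its change in bond order, and N9-C6 stands at 25% of its change in bond order. The two forming bonds have made 27% of their change in bond order on average.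

As for the look of the saddle point, the blind forecast that the transition state would be early holds: this is an early transition state.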